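On seeing the two structures, the forecaster thought of an ene reaction with a single transition state. The drawn reaction is `CO[NH:9][N:6]=[CH2:5].[CH2:4]=[CH2:3]>>CO/[N:9]=[N:6]\[CH2:5][CH2:3][CH3:4]`, and partner A is `[CH2:5]=[N:6][NH:9]OC`, which bears C5, N6, H9 and N9, and partner B is `[CH2:4]=[CH2:3]`, which bears C3 and C4. Reading the structures alone, H9 starts on N9, which is joined to N6, and N6 is doubly bonded to the methylene carbon C5. N9 also carries the methoxy group. In the step, N9-H9 breaks. C4-H9 forms. C5-C3 forms as well, giving the new carbon-carbon link. In the drawing, N9-N6 rises to a double bond. C5-N6 drops to a single bond, and C3-C4 drops to a single bond too. The reacting atoms close a ring of six atoms at the saddle point.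

For the barrier, the forecaster reasoned that a hydrogen on nitrogen should be handed over more easily than one on carbon. It reasoned that the methoxy oxygen would push electrons into the fragment that attacks the alkene, which should bring the barrier down somewhat. The forecaster argued that the plain alkene carries no group to help it accept electrons, so the barrier could not be small. For the geometry, the forecaster pictured the hydrogen roughly midway between its two heavy atoms, and it expected H9 to lie somewhat closer to N9 than to C4. For the look of the transition state, the forecaster thought that a strongly downhill reaction would pull the saddle point toward the reactants, but it reasoned that the hydrogen's motion would keep it from being clearly early. Its guess was therefore a central transition state.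

Now to the hydrogen in flight. At the start, the optimised structure has an N9-H9 distance of 1.02 Å at the reactant end of the path. At the saddle point the same pair of atoms shows an N9-H9 distance of 1.26 Å at the transition state. On that donor side, the forecast of 1.24 Å for N9-H9 came out 0.02 Å too short, which counts as a hit. On the receiving carbon, the geometry has a C4-H9 distance of 1.42 Å, against a C4-H9 distance of 1.10 Å at the product end of the path. The blind forecast of 1.48 Å for C4-H9 at the transition state came out 0.06 Å too long, which counts as a hit. The carbon-carbon contact stands at a C5-C3 distance of 2.28 Å. The vibration that carries the system over the top has a single imaginary frequency of 1301i cm-1.

What does the climb cost? A word on conventions comes here: what follows is electronic energy at ωB97M-V/def2-TZVP on geometries from B3LYP-D3(BJ)/def2-SVP in the gas phase wherever nothing else is named, with each barrier counted from the separated molecules. With the method used for the geometry itself, one finds a barrier of 21.4 kcal/mol in electronic energy above the separated molecules at B3LYP-D3(BJ)/def2-SVP in the gas phase. The refined energy comes out as a barrier of 27.5 kcal/mol in electronic energy above the separated molecules at ωB97M-V/def2-TZVP//B3LYP-D3(BJ)/def2-SVP in the gas phase. As to the height, the blind forecast of 27.0 kcal/mol for the barrier in electronic energy above the separated molecules at ωB97M-V/def2-TZVP//B3LYP-D3(BJ)/def2-SVP in the gas phase came out 0.5 kcal/mol too low, which counts as a hit.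

How far have the bonds come at the top? For this question, by bond order is meant the Wiberg bond order in the IAO basis, by charge the IAO charge, at B3LYP-D3(BJ)/def2-SVP. Bond by bond, N9-H9 has made 43% of its change in bond order at the transition state, and C4-H9 has made 40% of its change in bond order. For the carbon-carbon bond, C5-C3 has made 36% of its change in bond order. Over all of them, the three forming and breaking bonds have made 39% of their change in bond order on average. Concerning the place of the saddle point along the way, the blind forecast that the transition state would be central does not hold: this is an early transition state.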